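What the forecaster could see was the reaction as drawn, `N#Cc1ccc([N:4]=[N+:5]=[N-:2])cc1.C/[CH:9]=[CH:1]/[N+](=O)[O-]>>C[C@@H:9]1[N:4](c2ccc(C#N)cc2)[N:5]=[N:2][C@H:1]1[N+](=O)[O-]`, along with the bonds that change, the level and the medium. What it could not see was any number of the calculation.

As drawn, from left to right, this step is a 1,3-dipolar cycloaddition of an azide to an alkene.

Partner A is `N#Cc1ccc([N:4]=[N+:5]=[N-:2])cc1`, which bears N2, N4 and N5, and partner B is `C/[CH:9]=[CH:1]/[N+](=O)[O-]`, which bears C1 and C9. N4 carries the aryl ring with its cyano group, N5 is the central nitrogen of the azide and N2 its terminal nitrogen. C9 carries the methyl group and C1 the nitro group. The product as drawn holds a five-membered ring. Two bonds form, N4-C9 and N2-C1.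

What would those structures lead one to expect? The forecaster reasoned that the azide would act as the electron-rich side through N2 (probably the wrong atom, since an azide's nucleophilic end is the substituted nitrogen, here N4), and it thought the nitroalkene would be the electron-poor side. It reasoned that the nitro group should drain density from C1 and that C9 would be the site most open to a nucleophile. Mistaking N2 for the nucleophilic end, the forecaster judged that joining N2 to C1 and N4 to C9 would work against that polarity, though this is in fact the matched orientation. It expected a barrier noticeably above that of the orientation it took to be matched. The forecaster reasoned that the cyano group should lower the density on N4, so it expected little to drive either new bond ahead of the other. The forecaster expected N2-C1 to be a little more developed at the saddle point, while it expected N4-C9 to lag slightly. On the same reading of the polarity, the forecaster judged that neither side was strongly matched, so it concluded that the transition state would sit near the middle of the reaction coordinate.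

How long are the two new bonds at the saddle point? The optimised structure has N4-C9 at 2.10 Å at the transition state. The forecast of 2.30 Å for N4-C9 proved 0.20 Å too long. Turning to the other new bond, the calculation places N2-C1 at 2.16 Å. The forecast of 2.20 Å for N2-C1 proved 0.04 Å too long, which counts as a hit. N4-C9 at the transition state, 2.10 Å, is shorter than N2-C1, 2.16 Å. By these lengths, the guess that N2-C1 would be a little ahead of N4-C9 does not hold. For scale, the finished ring has N4-C9 at 1.47 Å at the product end of the path and N2-C1 at 1.48 Å.

By bond order is meant the Wiberg bond order in the IAO basis, by charge the IAO charge, at B3LYP-D3(BJ)/def2-SVP. With that settled, how far has each new bond come? The saddle point carries N4-C9 with a bond order of 0.35 at the transition state and N2-C1 with a bond order of 0.34. Of the bonds already present, the same structure holds C9-C1 with a bond order of 1.46 and N5-N2 with a bond order of 2.12. N4-C9 has covered 37% of the way to its product bond order, and N2-C1 has covered 34% of the way to its product bond order. The two forming bonds have made 36% of their change in bond order on average. The blind forecast that the transition state would be central does not hold: the saddle point is early.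

Do the two new bonds keep in balance along the way? Along the path N4-C9 and N2-C1 change together, and the path has a single stage. The balance of the two is expressed by a synchronicity of 0.96 at the transition state.

What does reaching this geometry cost, and what does the step give back? The level is ωB97M-V/def2-TZVP//B3LYP-D3(BJ)/def2-SVP in the gas phase, the energies are given in electronic energy and a barrier is counted from the separated molecules, unless something else is named. Across the whole step the calculation finds a reaction energy of -27.5 kcal/mol at ωB97M-V/def2-TZVP//B3LYP-D3(BJ)/def2-SVP in the gas phase, in electronic energy, between the separate, relaxed molecules of the two sides. The climb can be split between the two molecules and the contact they make. The electronic distortion energy of partner B at B3LYP-D3(BJ)/def2-SVP in the gas phase, 8.5 kcal/mol, is smaller than that of partner A, 20.6 kcal/mol. The contact between them offers an electronic interaction energy of -16.2 kcal/mol between the two distorted partners at the transition state at B3LYP-D3(BJ)/def2-SVP in the gas phase. The 20.6 kcal/mol of electronic energy to distort partner A, the 8.5 kcal/mol of electronic energy to distort partner B and the electronic interaction energy of -16.2 kcal/mol between them add up to the barrier of 12.9 kcal/mol in electronic energy above the separated molecules at B3LYP-D3(BJ)/def2-SVP in the gas phase. The reference value for the climb is a barrier of 18.7 kcal/mol at ωB97M-V/def2-TZVP//B3LYP-D3(BJ)/def2-SVP in the gas phase, in electronic energy, above the separated molecules. The blind forecast of 21.0 kcal/mol for the barrier in electronic energy above the separated molecules at ωB97M-V/def2-TZVP//B3LYP-D3(BJ)/def2-SVP in the gas phase proved 2.3 kcal/mol too high.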